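Look at the two reactants as drawn, `C[O:9][N:6](C)[OH:2]` and `[H]/[N:1]=[N:4]\[H]`. In the amine, N6 carries three groups: a methyl group, a hydroxyl group made of O2 and H2, and a methoxy group bound through O9. The partner is a diazene in which N1 and N4 are joined by a double bond, each nitrogen bearing one hydrogen. The whole step reads `C[O:9][N:6](C)[OH:2].[H]/[N:1]=[N:4]\[H]>>C[N:6]=[O:2].C[O:9][NH:4][NH2:1]`.

Which bonds have to change? N1-H2 forms and N4-O9 forms. H2-O2 breaks and O9-N6 breaks. In the products N6-O2 rises to a double bond, and N4-N1 drops to a single bond. The reacting atoms N1, H2, O2, N6, O9 and N4 form a ring of six atoms at the transition state.

What would you expect from the drawing alone? The forecaster reasoned that handing a methoxy oxygen from one nitrogen to another should cost a good deal, with lone pairs repelling one another around O9. It argued that a weak bond between O9 and N6 and an energy-rich diazene should keep the barrier from becoming extreme. The forecaster thought the diazene nitrogen too weak a base to take H2 until the hydroxyl group had become more acidic. That acidity was expected to come as N6 gives up its methoxy group. The forecaster therefore pictured O9-N6 strongly stretched at the saddle point, with H2 expected to sit mostly on O2 at a long distance from N1. It concluded that O9-N6 would be further along than N1-H2.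

The saddle point and the energies are the RGD1 data set's: electronic energies at B3LYP-D3/TZVP in the gas phase, each side as the set optimised it, each molecule on its own. The set assigned the saddle point to this reaction with a trained classifier and reports no path followed from it at a DFT level. Bond orders (Wiberg, IAO basis) and IAO charges are ours, at B3LYP-D3(BJ)/def2-SVP on the set's geometries.

How long are the four bonds in the optimised saddle point? You find N1-H2 at 1.18 Å and N4-O9 at 2.18 Å and H2-O2 at 1.34 Å and O9-N6 at 1.87 Å at the transition state. For the breaking heavy-atom bond, the forecast of 1.95 Å for O9-N6 is 0.08 Å longer than the calculated value and counts as a hit. Now the hydrogen: the forecast of 1.55 Å for N1-H2 is 0.37 Å longer than the calculated value.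

How far has each bond come? On the hydrogen side, N1-H2 has made 60% of its change in bond order, and H2-O2 has made 61% of its change in bond order. On the methoxy side, O9-N6 has made 45% of its change in bond order, and N4-O9 has made 29% of its change in bond order. The forecast that O9-N6 would be further along than N1-H2 at the transition state does not hold: at the transition state, N1-H2 is further along than O9-N6; by the shares of their change, 60% for N1-H2 and 45% for O9-N6. Over the whole ring, the four forming and breaking bonds have made 49% of their change in bond order on average, and the transition state is central.

How high is the climb? The calculation gives a barrier above the separate reactants that comes to 28.0 kcal/mol. Set against that number, the blind forecast of 35.0 kcal/mol for the barrier lies 7.0 kcal/mol over the calculated value. How do the two sides compare? Between them stands a 2.4 kcal/mol reaction energy. For the way back you have a reverse barrier above the separate products that comes to 25.6 kcal/mol. A second calculation, at the more reliable ωB97M-V/def2-TZVP//B3LYP-D3(BJ)/def2-SVP and with each molecule at its lowest located minimum, gives this step a forward barrier of 41.1 kcal/mol.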